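A: Start with what is drawn. The reactant is `CO/[CH:5]=[CH:8]/[O:9][CH2:3][CH:7]=[CH2:6]`. O9 links two fragments: on one side the allyl part C3, C7, C6, on the other the vinyl part C8, C5. C5 carries a methoxy group, and that methoxy group stands trans to O9 across the double bond.

B: And the product?

A: `CO[C@@H:5]([CH2:6][CH:7]=[CH2:3])[CH:8]=[O:9]`. C5-C6 forms and O9-C3 breaks. C8-O9 rises to a double bond, which gives the aldehyde. C3-C7 rises to a double bond, C5-C8 drops to a single bond, and C7-C6 drops to a single bond. C5 ends up as a stereocentre bearing the methoxy group, the aldehyde carbon and the new allyl chain.

B: Where is the fork, if the bonds are the same?

A: In the shape of the ring at the transition state. The reacting atoms form a ring of six atoms either way. One path goes by the name boat, the other by the name chair, and both arrive at the same product.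

B: What would one say from the structures alone?

A: The forecaster reasoned that in a chair the six atoms could stagger around the ring. It thought that a boat would set the two fragments face to face with their partial double bonds eclipsed. The forecaster pictured the trans methoxy group in a pseudo-equatorial place in the chair, and it thought that the boat would push that group toward the allyl fragment. The forecaster argued that donation from the methoxy group would soften the preference somewhat, but it expected that the preference would remain. With no ring constraint in the molecule, the forecaster expected that the chair would have the lower barrier by a clear margin.

B: Then state the convention for the energies.

A: Here barriers are counted from the reactant at its lowest located minimum; unless something else is named they are given in electronic energy, in the gas phase, at ωB97M-V/def2-TZVP//B3LYP-D3(BJ)/def2-SVP. On the ordering of the two barriers, the blind forecast that the chair path would have the lower barrier holds: the barrier in electronic energy above the reactant at its lowest located minimum at ωB97M-V/def2-TZVP//B3LYP-D3(BJ)/def2-SVP in the gas phase on the chair path, 29.7 kcal/mol, is lower than that on the boat path, 34.9 kcal/mol.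

B: And the size of the separation?

A: The blind forecast of 5.0 kcal/mol for the gap by which the chair path would lie below the other, both barriers taken in electronic energy above the reactant at its lowest located minimum at ωB97M-V/def2-TZVP//B3LYP-D3(BJ)/def2-SVP in the gas phase, came out 0.2 kcal/mol too small, which counts as a hit.

B: Give me the plain verdict of the calculation.

A: As computed, the barrier in electronic energy above the reactant at its lowest located minimum at ωB97M-V/def2-TZVP//B3LYP-D3(BJ)/def2-SVP in the gas phase of the chair path lies 5.2 kcal/mol below that of the boat path. Accordingly, the chair path is favoured over the boat path, of the paths computed.

B: Both paths end at the same aldehyde. Does the reaction energy tell them apart?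

A: The reaction energy in electronic energy between the separate, relaxed molecules of the two sides at ωB97M-V/def2-TZVP//B3LYP-D3(BJ)/def2-SVP in the gas phase on the boat path, -19.6 kcal/mol, and that on the chair path, -19.6 kcal/mol, are about the same.

B: Then look at the transition states themselves. How do you count how far a bond has come?

A: In what comes next, by bond order is meant the Wiberg bond order in the IAO basis, by charge the IAO charge, at B3LYP-D3(BJ)/def2-SVP. On the position along the path, the transition state is central in both paths.

B: Which of the two sigma bonds has moved further in each ring?

A: In the boat ring, at the boat transition state, C5-C6 is less advanced than O9-C3. For the other ring, at the chair transition state, O9-C3 is further along than C5-C6.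

B: What do the two saddle points share?

A: The two paths are about the same in the share of its change in bond order that C5-C6 has made, the charge on C5, the charge on O9, the charge on C3 and the charge on C6, all at the transition state.

B: And what sets them apart?

A: The breaking bond to oxygen: the share of its change in bond order that O9-C3 has made at the chair transition state, 56%, is smaller than that at the boat transition state, 64%.

B: One last check. What do the barriers look like at the level of the geometries?

A: There, the barrier in electronic energy above the reactant at its lowest located minimum at B3LYP-D3(BJ)/def2-SVP in the gas phase on the boat path, 27.0 kcal/mol, is higher than that on the chair path, 23.3 kcal/mol.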